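`CS/[CH:2]=[CH:7]/[CH:5]=[CH2:4].C[N:1]=[O:6]>>CS[C@@H:2]1[CH:7]=[CH:5][CH2:4][N:1](C)[O:6]1`

`[CH2:4]=[CH:5][CH:7]=[CH2:2].C[N:1]=[O:6]>>C[N:1]1[CH2:4][CH:5]=[CH:7][CH2:2][O:6]1`

The two reactions drawn here belong to one class: read from left to right, each is a hetero-Diels-Alder reaction of a diene with a heterodienophile.

Common to the methylthio member and the hydrogen member is the heterodienophile, nitrosomethane, with its methyl group on N1 and its double bond between N1 and O6. Common to them too is the diene chain, which runs C2, C7, C5, C4. In each member two bonds form, C4-N1 and C2-O6, and none breaks. C7-C2 and C4-C5 each drop to a single bond, C5-C7 rises to a double bond, and N1-O6 drops to a single bond. The diene of the hydrogen member is butadiene, with a methylene end at C2. The diene of the methylthio member carries a methylthio group in place of one hydrogen on C2, so the varied group stands directly on an atom that gains a bond. Each product is a six-membered ring of N1, C4, C5, C7, C2 and O6, with its double bond between C5 and C7. In the methylthio member the ring carbon C2, bonded to O6, bears the sulfur group and is a stereocentre; in the hydrogen member it is a methylene.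

No lower barrier is named where the two lie within 1.0 kcal/mol; either member's barrier starts from the separated molecules; all barriers here are electronic energies in the gas phase; each structure is the one optimised at B3LYP-D3(BJ)/def2-SVP, whatever the level of its energy.

At M06-2X/def2-TZVP the barrier is 10.2 kcal/mol for the methylthio member and 12.4 kcal/mol for the hydrogen member: the two lie 2.2 kcal/mol apart, and the methylthio member has the lower barrier.

At ωB97M-V/def2-TZVP, the methylthio member has a barrier of 11.5 kcal/mol and the hydrogen member one of 13.8 kcal/mol: the methylthio member has the lower barrier, by 2.3 kcal/mol.

Between M06-2X/def2-TZVP and ωB97M-V/def2-TZVP the two barriers move by +1.3 kcal/mol (the methylthio member) and +1.4 kcal/mol (the hydrogen member); with its sign, as the hydrogen member's barrier less the methylthio member's, the gap reads +2.2 kcal/mol and then +2.3 kcal/mol: a move of 0.1 kcal/mol.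

Taking the counted pairs of the class together, 527 pairs of 530 reactions, barriers move by 0.5 kcal/mol in the median, gaps by 0.2 kcal/mol, each taken without its sign; in eight of ten pairs the gap moves by 0.4 kcal/mol at most; among the 379 pairs with a called gap at M06-2X/def2-TZVP the order is the same at ωB97M-V/def2-TZVP for 361, the other way round for none and too close to call for 18; the count takes in this pair too.

When a further pair of the class is taken up, the gap at ωB97M-V/def2-TZVP is usually found within 0.4 kcal/mol of the gap at M06-2X/def2-TZVP; a barrier by itself moves by 0.5 kcal/mol in the median, at least twice as far as a gap (0.2 kcal/mol); none of these numbers says how accurate either level is.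

Worked on this pair: a move of 0.1 kcal/mol, within the allowance of 0.4 kcal/mol; the pair's order holds: the methylthio member has the lower barrier at M06-2X/def2-TZVP and at ωB97M-V/def2-TZVP.

How often such an estimate holds was counted on some computed cases of the class; for further cases it may hold less often.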